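Question: for the step `O=[C:3]=[N:2]C(O)O.C=[CH2:6]>>C=[CH:6][C:3](=O)[NH:2]C(O)O`, which bonds change, how far is its barrier corrected, and what margin belongs to a further step of its class? The ring of four reacting atoms at the saddle point, C3, N2, H6 and C6, holds every bond that changes. The steps classed with this one are steps that start from two molecules, taken from a public data set and computed anew; they share one pattern of bonds with it: a carbon-carbon bond forms, a hydrogen-nitrogen bond forms, a carbon-hydrogen bond breaks and a carbon-nitrogen double bond becomes a single bond. Of a structure only the changing bonds, and which of them have an atom in common, decide on membership; 10 non-hydrogen atoms is the largest member's size. One reactant, `O=[C:3]=[N:2]C(O)O`, is an isocyanate: C3 stands between N2 and a terminal oxygen, with a double bond to each, and N2 carries a carbon bearing two hydroxyl groups. The other reactant, `C=[CH2:6]`, is ethene, in which C6 bears two hydrogens, H6 among them, and a double bond to a methylene end. C3-C6 forms between the isocyanate carbon and this ethene carbon. C6-H6 breaks, and the former H6 is bound to N2 in the new bond N2-H6. N2-C3 drops to a single bond. The product `C=[CH:6][C:3](=O)[NH:2]C(O)O` is an amide: C3 is now a carbonyl carbon bearing a vinyl group through C6, and N2 now bears the former H6. In this class two molecules meet at the saddle point; its barriers here are measured from the separated molecules, at B3LYP-D3(BJ)/def2-SVP, gas phase, on that level's own geometries and harmonic frequencies. No vibration is ever at rest; what all of them keep at absolute zero is the zero-point energy, and its change enters the barrier. For this step the calculation gives 55.8 kcal/mol in electronic energy and 54.8 kcal/mol with zero-point energy: its correction is -1.0 kcal/mol. 75 steps counted for the class: a median correction of -1.8 kcal/mol, four in five between -2.5 kcal/mol and -0.5 kcal/mol; this step's correction lies inside that range. On a further step of the class take 1.8 kcal/mol off the electronic barrier and keep a margin of 1.3 kcal/mol: that held in at least four of five counted steps. Here: 55.8 kcal/mol less 1.8 kcal/mol leaves 54.0 kcal/mol, against 54.8 kcal/mol computed: 0.8 kcal/mol apart, inside the margin.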